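Which bonds have to be made and broken in this reaction: `C[C:7]1=[CH:5]C=[C:1](C(=O)C(F)(F)F)[CH2:6][CH2:4]1.Cl[C:8]#[CH:12]>>C[c:7]1[cH:5]c[c:1](C(=O)C(F)(F)F)[cH:6][cH:4]1.Cl[CH:8]=[CH2:12]`?

As drawn, from left to right, this step is a transfer of two hydrogens from a cyclohexadiene to an alkyne, drawn as one step.

H6-C12 and H4-C8 are the two bonds that form; H6-C6 and C4-H4 are the two that break.

Which atoms of the ring give up the hydrogens? The six-membered ring of `C[C:7]1=[CH:5]C=[C:1](C(=O)C(F)(F)F)[CH2:6][CH2:4]1` holds two neighbouring methylene carbons, C6 and C4. H6 sits on C6 and H4 on C4. The four remaining ring atoms carry two double bonds: one joins C7 to C5, and the other joins C1 to the unlabelled ring carbon between C5 and C1.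

What stands next to those two methylene carbons? C6 is joined to C1, which bears the trifluoroacetyl group. C4 is joined to C7, which bears the methyl group.

What receives the hydrogens? In `[CH:12]#[C:8]Cl`, C12 and C8 share a triple bond. C8 bears chlorine, and C12 bears one hydrogen of its own.

What is new in the products? The ring of `C[c:7]1[cH:5]c[c:1](C(=O)C(F)(F)F)[cH:6][cH:4]1` is a benzene ring, in which C6 and C4 each bear one hydrogen, and C1 and C7 stand para to each other. The other product, `[CH2:12]=[CH:8]Cl`, has a double bond between C12 and C8. C8 now bears chlorine and the former H4, and C12 bears the former H6 beside its own hydrogen.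

In this class two molecules meet at the saddle point; its barriers here are measured from the separated molecules, at B3LYP-D3(BJ)/def2-SVP, on that level's own geometries and harmonic frequencies, each gas ideal at 1 atm, 298.15 K. Zero-point energy, thermal enthalpy and entropy all change on the way up; the first two changes, and minus the temperature times the third, make the electronic barrier a free energy of activation. For this step the calculation gives 21.3 kcal/mol in electronic energy and 29.2 kcal/mol in free energy: its correction is +7.9 kcal/mol. +11.3 kcal/mol is the entropy term by itself: where two molecules moved and turned freely, one unit does so at the saddle point, and the rest has become vibration. A median correction of +7.6 kcal/mol comes from 46 counted steps of the class; the range +7.1 kcal/mol to +9.1 kcal/mol covers four of five; the step told here lies inside that range. To estimate a further step of this class, add 7.6 kcal/mol to its electronic barrier and expect to be within 1.5 kcal/mol, as for at least four in five counted steps. Here: 21.3 kcal/mol plus 7.6 kcal/mol makes 28.9 kcal/mol, against 29.2 kcal/mol computed: 0.3 kcal/mol apart, inside the margin. With the geometries unchanged, a better level, ωB97M-V/def2-TZVP, gives this step an electronic barrier of 32.3 kcal/mol.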